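`CN(C)C(=O)[N-:2]/[N+:6](C)=[N:4]/C.FC(F)(F)[C:5]#[CH:9]`

The question is how high the barrier of this step stands, and which number that phrase refers to. On the dipole, N2 carries a formal negative charge and a carbonyl group that ends in a dimethylamino group. N6 carries a formal positive charge and a methyl group, and N4, doubly bonded to N6, carries a methyl group as well. On the alkyne, C5 bears the trifluoromethyl group and C9 bears a hydrogen. The reaction as drawn is `CN(C)C(=O)[N-:2]/[N+:6](C)=[N:4]/C.FC(F)(F)[C:5]#[CH:9]>>CN(C)C(=O)[N:2]1[N:6](C)[N:4](C)[CH:9]=[C:5]1C(F)(F)F`. The step drawn here, read from left to right, is a 1,3-dipolar cycloaddition of an azimine to an alkyne. Two bonds form, N4-C9 and N2-C5, and the product ring has five atoms: N2, N6, N4, C9 and C5. N4-N6 drops to a single bond, and C9-C5 drops to a double bond.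

The forecaster reasoned that N2 should be the nucleophilic end and C5 the electrophilic carbon beside the trifluoromethyl group, but it was probably mistaken about C5, since that group usually makes the far carbon, C9, the electrophilic one. It thought this supposed matching should lower the barrier. It reasoned that the dipole should be intrinsically reactive. The forecaster expected some cost from substituents on all three nitrogens and from the trifluoromethyl group beside N2. It judged that the barrier should reflect a balance of the two. The forecaster expected a strong release of energy as the alkyne becomes an alkene. It reasoned that eclipsing substituents on the ring should reduce that release.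

Now to the height of the saddle point. Unless something else is named, an energy here is an electronic energy at ωB97M-V/def2-TZVP on geometries from B3LYP-D3(BJ)/def2-SVP in the gas phase, and a barrier is counted from the separated molecules. The calculation gives a barrier in electronic energy above the separated molecules at ωB97M-V/def2-TZVP//B3LYP-D3(BJ)/def2-SVP in the gas phase that comes to 11.6 kcal/mol. The blind forecast of 15.0 kcal/mol for the barrier in electronic energy above the separated molecules at ωB97M-V/def2-TZVP//B3LYP-D3(BJ)/def2-SVP in the gas phase came out 3.4 kcal/mol too high.

The next kind of energy brings a barrier in electronic energy with zero-point energy above the separated molecules at ωB97M-V/def2-TZVP//B3LYP-D3(BJ)/def2-SVP in the gas phase that comes to 12.7 kcal/mol. The enthalpy of activation is the heat content of the saddle point minus that of the starting molecules, with vibrational and thermal terms included. For this step there is a barrier in enthalpy above the separated molecules at ωB97M-V/def2-TZVP//B3LYP-D3(BJ)/def2-SVP in the gas phase that comes to 12.2 kcal/mol. The free energy comes next, first as a barrier in free energy (harmonic, 1 atm) above the separated molecules at ωB97M-V/def2-TZVP//B3LYP-D3(BJ)/def2-SVP in the gas phase that comes to 25.4 kcal/mol. The treatment of the low modes brings a barrier in free energy (low modes after Grimme, 1 atm) above the separated molecules at ωB97M-V/def2-TZVP//B3LYP-D3(BJ)/def2-SVP in the gas phase that comes to 26.2 kcal/mol. A new standard state brings a barrier in free energy (harmonic, 1 M) above the separated molecules at ωB97M-V/def2-TZVP//B3LYP-D3(BJ)/def2-SVP in the gas phase that comes to 23.5 kcal/mol. With both choices made, the calculation has a barrier in free energy (low modes after Grimme, 1 M) above the separated molecules at ωB97M-V/def2-TZVP//B3LYP-D3(BJ)/def2-SVP in the gas phase that comes to 24.3 kcal/mol.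

The same saddle point also stands at a barrier in electronic energy above the complex of the two partners at ωB97M-V/def2-TZVP//B3LYP-D3(BJ)/def2-SVP in the gas phase that comes to 16.8 kcal/mol. The same complex also yields a barrier in free energy (harmonic, 1 M) above the complex of the two partners at ωB97M-V/def2-TZVP//B3LYP-D3(BJ)/def2-SVP in the gas phase that comes to 19.7 kcal/mol.

Where does the step lead? The path ends with a reaction energy of -49.4 kcal/mol in electronic energy between the minima at the two ends of the path at ωB97M-V/def2-TZVP//B3LYP-D3(BJ)/def2-SVP in the gas phase. The geometry method reports a reaction energy of -47.8 kcal/mol in electronic energy between the minima at the two ends of the path at B3LYP-D3(BJ)/def2-SVP in the gas phase. The full molecules show a reaction energy of -60.6 kcal/mol in electronic energy between the separate, relaxed molecules of the two sides at ωB97M-V/def2-TZVP//B3LYP-D3(BJ)/def2-SVP in the gas phase. The blind forecast of -42.0 kcal/mol for the reaction energy in electronic energy between the separate, relaxed molecules of the two sides at ωB97M-V/def2-TZVP//B3LYP-D3(BJ)/def2-SVP in the gas phase came out 18.6 kcal/mol too high.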